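In `C[C-:5]([CH:8]=[CH2:2])[N+:4]#[C:9]c1ccccc1>>C[C:5]1=[CH:8][CH2:2][C:9](c2ccccc2)=[N:4]1`, C5 carries a methyl group and a vinyl group, whose atoms are C8 and the methylene end C2, and C9 carries a phenyl group. C5 bears the formal negative charge and N4 the formal positive charge, and N4 stands between C5 and C9. The product has no formal charge on any atom.

The step drawn here, read from left to right, is a 1,5-electrocyclisation of a C-vinyl nitrile ylide.

What changes between the two drawings? C9-C2 forms, and it is the one new bond. C5-C8 rises to a double bond, C8-C2 drops to a single bond, and N4-C9 drops from a triple to a double bond. The product holds a five-membered ring of C5, C8, C2, C9 and N4, with the methyl group on C5 and the phenyl group on C9 still in place.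

How high is the saddle point on the way to this ring, and how far does that number differ from level to level? The saddle point and the minima on both sides were optimised at B3LYP-D3(BJ)/def2-SVP in the gas phase. Each other level named below is a single point on those structures. Here the level is B3LYP-D3(BJ)/def2-SVP in the gas phase, energies are told in electronic energy and a barrier is measured from the reactant at its lowest located minimum, save where something else is named. In the calculation, closing the ring costs an 11.6 kcal/mol barrier at B3LYP-D3(BJ)/def2-SVP in the gas phase, in electronic energy, above the reactant at its lowest located minimum. A first single point yields a 12.3 kcal/mol barrier at M06-2X/def2-TZVP//B3LYP-D3(BJ)/def2-SVP in the gas phase, in electronic energy, above the reactant at its lowest located minimum. A second single point yields an 11.4 kcal/mol barrier at ωB97X-D/def2-SVP//B3LYP-D3(BJ)/def2-SVP in the gas phase, in electronic energy, above the reactant at its lowest located minimum.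

What separates the two ends of the step in energy? The optimised minima come out with a -43.9 kcal/mol reaction energy at B3LYP-D3(BJ)/def2-SVP in the gas phase, in electronic energy, between the reactant and the product, each at its lowest located minimum. The first single point yields a -48.7 kcal/mol reaction energy at M06-2X/def2-TZVP//B3LYP-D3(BJ)/def2-SVP in the gas phase, in electronic energy, between the reactant and the product, each at its lowest located minimum. The second yields a -51.6 kcal/mol reaction energy at ωB97X-D/def2-SVP//B3LYP-D3(BJ)/def2-SVP in the gas phase, in electronic energy, between the reactant and the product, each at its lowest located minimum.

How far does each single-point barrier lie from the barrier at the level of the optimisation? Going from B3LYP-D3(BJ)/def2-SVP to M06-2X/def2-TZVP//B3LYP-D3(BJ)/def2-SVP, in electronic energy in the gas phase, moves the barrier, counted from the reactant at its lowest located minimum, by 0.7 kcal/mol: the two values count as about the same. Going from B3LYP-D3(BJ)/def2-SVP to ωB97X-D/def2-SVP//B3LYP-D3(BJ)/def2-SVP, in electronic energy in the gas phase, moves the barrier, counted from the reactant at its lowest located minimum, by 0.2 kcal/mol: the two values count as about the same.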